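The case turns on one group. The dipole `COC(=O)[N-:4][N+:9](C)=[CH2:3]` has a methylene end at C3, a methyl group on its middle atom N9 and a methoxycarbonyl group on N4. Its partner is either the alkene `C/[CH:8]=[CH:6]/CO`, with a hydroxymethyl group on C6 and a methyl group on C8, or the alkene `CO/[CH:6]=[CH:8]/C`, with a methoxy group on C6 and the same methyl group on C8. As drawn, `COC(=O)[N-:4][N+:9](C)=[CH2:3].C/[CH:8]=[CH:6]/CO>>COC(=O)[N:4]1[N:9](C)[CH2:3][C@@H:6](CO)[C@@H:8]1C` closes a five-membered ring, and the methoxy member closes a ring of the same size. The new bonds are C3-C6 and N4-C8, while C6-C8 and C3-N9 each drop to a single bond.

The one change thus stands on an atom that gains a bond. In the methoxy member an oxygen is attached directly to C6, and in the hydroxymethyl member a carbon stands between C6 and the oxygen.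

The forecaster reasoned that C3 would be the electrophilic end of the dipole and N4 the nucleophilic end. It reasoned that the methoxy group would concentrate electron density on C8, which would make this pairing of the ends a mismatched one. The forecaster expected the oxygen on C6 to add repulsion against the incoming dipole. It thought the hydroxymethyl alkene would carry no such mismatch, and it reasoned that the hydroxyl group might reach toward the carbonyl oxygen of the dipole. The forecaster concluded that the hydroxymethyl member would have the lower barrier, and it judged the size of the gap as well.

The setting, unless another is named: electronic energy, ωB97M-V/def2-TZVP//B3LYP-D3(BJ)/def2-SVP, the gas phase, with a barrier measured from the separated molecules. The blind forecast that the hydroxymethyl member would have the lower barrier holds: the barrier in electronic energy above the separated molecules at ωB97M-V/def2-TZVP//B3LYP-D3(BJ)/def2-SVP in the gas phase for the hydroxymethyl member, 6.4 kcal/mol, is lower than that for the methoxy member, 9.4 kcal/mol. On the size of the gap, the blind forecast of 2.5 kcal/mol for the gap by which the hydroxymethyl member would lie below the other, both barriers taken in electronic energy above the separated molecules at ωB97M-V/def2-TZVP//B3LYP-D3(BJ)/def2-SVP in the gas phase, came out 0.5 kcal/mol too small, which counts as a hit. From one member to the other, the barrier in electronic energy above the separated molecules at ωB97M-V/def2-TZVP//B3LYP-D3(BJ)/def2-SVP in the gas phase of the hydroxymethyl member lies 3.0 kcal/mol below that of the methoxy member.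

The transition state of each member has the exo shape. Endo and exo go by the alkene's methyl group here, and not by the group that is varied. Charges are IAO charges and bond orders are Wiberg bond orders in the IAO basis, at B3LYP-D3(BJ)/def2-SVP. The transition state is early in both members. The bonds to ask about are C3-C6, which joins the dipole to the atom carrying the change, and N4-C8, which joins it to the neighbouring alkene carbon. The two members are about the same in the share of its change in bond order that C3-C6 has made, the share of its change in bond order that N4-C8 has made and the charge on N4, all at the transition state.

The charges on the carbons come next. At C6, the atom carrying the change, the charge on C6 at the transition state of the hydroxymethyl member, -0.20 e, is more negative than that at the transition state of the methoxy member, 0.01 e. The methoxy member has C3 with a charge of -0.18 e at the transition state of the methoxy member and C8 with a charge of -0.09 e. The hydroxymethyl member has C3 with a charge of -0.16 e at the transition state of the hydroxymethyl member and C8 with a charge of -0.07 e.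

The step ends at the rings `COC(=O)N1[C@@H](C)[C@H](CO)CN1C` and `COC(=O)N1[C@H](C)[C@@H](OC)CN1C`, and the reaction energy in electronic energy between the separate, relaxed molecules of the two sides at ωB97M-V/def2-TZVP//B3LYP-D3(BJ)/def2-SVP in the gas phase for the hydroxymethyl member, -53.8 kcal/mol, is lower than that for the methoxy member, -49.5 kcal/mol. Finally, the barrier in electronic energy above the separated molecules at B3LYP-D3(BJ)/def2-SVP in the gas phase for the hydroxymethyl member, -0.9 kcal/mol, is lower than that for the methoxy member, 3.3 kcal/mol.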